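`OO[C:3]1([OH:1])N[CH2:8]1.[CH2:7]=[CH2:4]`

Notes to self, reading this one off the drawing. C3 bears no hydrogen: it carries the hydroxyl oxygen O1, which holds H1, then a hydroperoxy group, the ring nitrogen and the methylene carbon C8. C3, C8 and that nitrogen make up a three-membered ring, and the nitrogen has its own hydrogen. C8 bears two hydrogens and has no other substituent. The partner is ethylene, C7 and C4, with two hydrogens on each carbon. The step as drawn: `OO[C:3]1([OH:1])N[CH2:8]1.[CH2:7]=[CH2:4]>>OO[C:3](N[CH2:8][CH2:4][CH3:7])=[O:1]`. What is called its class here: steps of two public data sets, computed anew, whose bonds form, break and change in order between the same elements and in the same pattern as this one's.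

Two bonds form and two break. On the ethylene side, C8-C4 forms, joining the methylene carbon of the ring to one alkene carbon, and C7-H1 forms at the other alkene carbon. On the side of the ring, C8-C3 breaks, which opens the three-membered ring at that bond, and O1-H1 breaks. H1 therefore leaves oxygen and ends up on carbon. C3-O1 rises to a double bond, and C4-C7 drops to a single bond. The hydroperoxy group stays on C3, and the nitrogen stays bonded to both C3 and C8. All of this is one step: at the saddle point the reacting atoms form a ring of six atoms, running through H1, O1, C3, C8, C4 and C7 and back to H1.

New in the product `OO[C:3](N[CH2:8][CH2:4][CH3:7])=[O:1]`: a propyl chain on the nitrogen, with C7 now a methyl end that holds the former H1, and a carbonyl at C3.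

Barriers from the separated molecules, in electronic energy, in the gas phase, on geometries optimised at B3LYP-D3(BJ)/def2-SVP. From M06-2X/def2-TZVP to ωB97M-V/def2-TZVP this step's barrier goes from 47.0 kcal/mol to 46.6 kcal/mol: by -0.4 kcal/mol. The class's own record, 68 steps computed alike: a median move of -0.3 kcal/mol, eight of ten from -1.1 kcal/mol to +1.4 kcal/mol: this step lies inside that span. Between M06-2X/def2-TZVP and ωB97M-V/def2-TZVP the class's median move is small, -0.3 kcal/mol: on a next step of this class computed alike it is the allowance that counts: 1.7 kcal/mol around the barrier at M06-2X/def2-TZVP with the median added, as in eight of ten or more of these steps. This step's own sum, 46.7 kcal/mol, misses its barrier at ωB97M-V/def2-TZVP by 0.1 kcal/mol: within the allowance; without the median added the miss is 0.4 kcal/mol; this step is one of the 68 steps counted.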